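How far did a forecast made from the drawn structures stray from the calculation on this step, item by item?

Let us begin with what the forecaster could see, and what it could not. A reader in its place would see the structures and the bonds that change, and would have no number from the calculation. The drawing is this: `C[C:4](C)=[N+:3](c1cccc(Cl)c1)[BH3-:9]>>C[CH:4](C)[N:3](c1cccc(Cl)c1)[BH2:9]`. The step drawn here, read from left to right, is a hydride shift from boron to carbon in the Lewis adduct of a borane and an imine. The step starts from the Lewis adduct of the borane and the imine, and the B-N bond stays; this calculation treats that adduct alone, in the gas phase.

Take the left side atom by atom, as anyone can. N3 carries a formal positive charge and B9 a formal negative one. N3 is double-bonded to C4, and C4 bears two methyl groups. N3 also holds an aryl ring with a chlorine in the meta position. B9 carries three hydrogens, and H9 is one of them. Now the right side. The bond H9-C4 forms, B9-H9 breaks, and C4-N3 drops to a single bond. C4 then carries the former H9 and its two methyl groups, B9 keeps two hydrogens, and neither formal charge remains. B9 and N3 are joined by a single line on both sides of the arrow.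

From these structures the forecaster reasoned that the hydrogens on B9 would be hydridic and that C4 would be electron poor. The forecaster pictured H9 migrating from B9 across the nitrogen to C4. The forecaster argued that the two methyl groups on C4 would raise the barrier a little. The forecaster judged that the chlorine on the ring would make the carbon a better hydride acceptor and the nitrogen a weaker donor toward boron. Those two effects were expected to largely offset. The forecaster reasoned that the step would turn a zwitterion into a neutral molecule and trade a weak boron-hydrogen bond for a strong carbon-hydrogen bond. The step was therefore expected to run strongly downhill. The forecaster inferred that the transition state would come early. B9-H9 was expected to be only moderately stretched there, and H9-C4 was expected to remain long. The forecaster concluded that the need to bend the hydride toward the carbon would set the barrier.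

Now we can turn to the calculation, and one convention comes before any energy: the level is ωB97M-V/def2-TZVP//B3LYP-D3(BJ)/def2-SVP in the gas phase and the energies are given in electronic energy, unless something else is named; a barrier is counted from the minimum at the reactant end of the path. The step as a whole comes with a reaction energy in electronic energy between the minima at the two ends of the path at ωB97M-V/def2-TZVP//B3LYP-D3(BJ)/def2-SVP in the gas phase that comes to -24.6 kcal/mol. How high is the climb on the way there? The barrier in electronic energy above the minimum at the reactant end of the path in the gas phase, always with the saddle point and the minima on both sides as optimised at B3LYP-D3(BJ)/def2-SVP, comes to 25.1 kcal/mol at B3LYP-D3(BJ)/def2-SVP, 25.1 kcal/mol at B3LYP-D3(BJ)/6-31G(d), 23.5 kcal/mol at PBE0-D3(BJ)/def2-TZVP, 25.5 kcal/mol at ωB97X-D/def2-TZVP and 25.1 kcal/mol at ωB97M-V/def2-TZVP. The blind forecast of 16.0 kcal/mol for the barrier in electronic energy above the minimum at the reactant end of the path at ωB97M-V/def2-TZVP//B3LYP-D3(BJ)/def2-SVP in the gas phase lies 9.1 kcal/mol under the calculated value.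

What lies between the two ends? The path runs in two stages through a single transition state, with no minimum between them. For the bond that must break, the calculation starts from a B9-H9 distance of 1.23 Å at the reactant end of the path. Then comes a B9-H9 distance of 1.25 Å at the transition state. The forecast of 1.33 Å for B9-H9 is 0.08 Å longer than the calculated value and counts as a hit. The new bond is next, and the optimised saddle point has an H9-C4 distance of 1.97 Å. The forecast of 1.52 Å for H9-C4 is 0.45 Å shorter than the calculated value. The path then arrives at an H9-C4 distance of 1.10 Å at the product end of the path.

Lengths are one way of looking at the saddle point, and the electrons are another. For those, bond orders are Wiberg bond orders in the IAO basis and charges are IAO charges, at B3LYP-D3(BJ)/def2-SVP. The migrating hydrogen shows an H9-C4 bond order of 0.10 at the transition state and a B9-H9 bond order of 0.81. Around N3 the calculation has a C4-N3 bond order of 1.37 and a B9-N3 bond order of 0.70. Among the charges stand B9 with a charge of -0.37 e at the reactant end of the path and B9 with a charge of -0.28 e at the transition state. Beside them stand H9 with a charge of -0.03 e at the reactant end of the path and H9 with a charge of 0.00 e at the transition state. Then come C4 with a charge of 0.23 e at the reactant end of the path and C4 with a charge of 0.31 e at the transition state.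

That leaves one question, which is where the saddle point stands along the path. H9-C4 has covered 8% of the way to its product bond order, and B9-H9 has covered 15% of the way to its product bond order. On average the two forming and breaking bonds stand at 12% of their change in bond order. The two bonds also show a synchronicity of 0.69 at the transition state. The blind forecast that the transition state would be early holds: this is an early transition state.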